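`C[BH-:3](C)[O+:4]=[CH:6]CC(F)F`

Two methyl groups and the hydrogen H3 sit on boron B3, while one hydrogen and a methylene group bearing a difluoromethyl group sit on carbon C6, with O4 joined to both B3 and C6: `C[BH-:3](C)[O+:4]=[CH:6]CC(F)F>>C[B:3](C)[O:4][CH2:6]CC(F)F`.

The step drawn here, read from left to right, is a hydride shift from boron to carbon in the Lewis adduct of a borane and a carbonyl compound.

The reactant `C[BH-:3](C)[O+:4]=[CH:6]CC(F)F` is one molecule, the adduct of dimethylborane and an aldehyde, with a formal negative charge on B3 and a formal positive charge on O4, and O4 is joined to C6 by a double bond. The product `C[B:3](C)[O:4][CH2:6]CC(F)F` is also one molecule, an alkoxyborane, and it carries no formal charge on any atom. The new bond on the product side is H3-C6. The bond that is gone is B3-H3. C6-O4 drops to a single bond in the same step. B3 holds no hydrogen on the product side, and C6 holds two, the former H3 among them.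

Energies, geometries and harmonic frequencies alike come from B3LYP-D3(BJ)/def2-SVP, gas phase; the class is one in which one molecule becomes another; the two reaction energies told here are taken between the reactant and the product, each at its lowest located minimum, as the product side's energy less the reactant side's.

This step's reaction energy is -49.5 kcal/mol in electronic energy and -46.6 kcal/mol with zero-point energy: a correction of +2.9 kcal/mol.

With the count of molecules unchanged no vibration is won from free motion or lost to it; each vibration holds zero-point energy even at absolute zero, and the correction comes from how stiff the vibrations are on either side.

For the 14,077 computed steps of whatever class in which one molecule becomes another, the largest with 26 non-hydrogen atoms, the correction has a median of 0.0 kcal/mol, and four in five lie between -0.9 kcal/mol and +1.8 kcal/mol; so a step of no known class is estimated by its electronic reaction energy unchanged, with 1.8 kcal/mol as the margin.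

The 253 steps counted for this class have their median correction at +2.6 kcal/mol, and four in five of the corrections lie between +2.1 kcal/mol and +2.8 kcal/mol; this step lies over that range.

To estimate the reaction energy with zero-point energy of a further step of this class, add 2.6 kcal/mol to its electronic reaction energy and allow 0.5 kcal/mol (how far that range reaches from its median); neither margin says how accurate a reaction energy is at this level: each measures the spread of the correction.

Worked on this step, the rule by the count of molecules keeps -49.5 kcal/mol; computed: -46.6 kcal/mol; 2.9 kcal/mol apart, outside the count's margin of 1.8 kcal/mol.

By the class's median, -49.5 kcal/mol plus 2.6 kcal/mol, the estimate for this step is -46.9 kcal/mol: a gap of 0.3 kcal/mol to the computed -46.6 kcal/mol, inside the class's margin of 0.5 kcal/mol; the nearer estimate is the class's; a step beyond the end of the class's range that lies nearer the median can still lie inside the class's margin, which is that range's longer side.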